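`CC/[CH:2]=[N+:6](/C)[O-:4].C[CH:9]=[CH2:3]`

Five atoms make up the ring in which the bonds change: C2, N6, O4, C9 and C3. I write the step down: `CC/[CH:2]=[N+:6](/C)[O-:4].C[CH:9]=[CH2:3]>>CC[C@@H:2]1[N:6](C)[O:4][C@@H:9](C)[CH2:3]1`. As drawn, from left to right, this step is a 1,3-dipolar cycloaddition of a nitrone to an alkene.

I take the left molecule. C2 carries the ethyl group and a hydrogen, and it is double-bonded to N6. N6 carries a methyl group and a formal positive charge. O4 is bonded to N6 and carries a formal negative charge. Now the right molecule. C9 carries a methyl group. C3 is the methylene end, double-bonded to C9.

Now the drawn product. C2 is bonded to C3. O4 is bonded to C9. So two bonds form: C2-C3 and O4-C9. The new ring holds C2, N6, O4, C9 and C3. C2-N6 drops to a single bond. C3-C9 drops to a single bond. N6-O4 is drawn single on both sides. N6 and O4 carry no formal charge in the drawn product. The ethyl group stays on C2. One methyl group stays on N6, the other on C9. I commit to that reading of the structures. The calculated transition state has the endo shape, with methyl as the reference group.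

That is my map. Now I need a scale for the path. Energies are given in electronic energy at B3LYP-D3(BJ)/def2-SVP in the gas phase and a barrier is counted from the complex of the two partners, unless something else is named. Likewise, the charges are IAO charges and the bond orders are of Wiberg's kind, in the IAO basis.

I put my eye on C2-C3 and O4-C9. At 26% of the stretch of the path in which the bonds change, the electronic energy at B3LYP-D3(BJ)/def2-SVP in the gas phase is 11.9 kcal/mol above the complex of the two partners, with C2-C3 at 2.45 Å (bond order 0.15), O4-C9 at 2.38 Å (0.13).

How high is the top of the path? The calculation finds a 16.2 kcal/mol barrier at B3LYP-D3(BJ)/def2-SVP in the gas phase, in electronic energy, above the complex of the two partners. Beside it stands a 19.8 kcal/mol barrier at ωB97M-V/def2-TZVP//B3LYP-D3(BJ)/def2-SVP in the gas phase, in electronic energy, above the complex of the two partners.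

Where does the transition state lie? 48% of the stretch of the path in which the bonds change lies before the transition state. How far have the two forming bonds come there? The two forming bonds have made 38% of their change in bond order at the transition state, on average: by that measure (under 40% early, over 60% late) it is early; where it lies on the way, in per cent of the stretch, is another measure. Along the path the bonds change in one stage.

I go back to C2-C3 and O4-C9, now past the transition state. At 75% of the stretch of the path in which the bonds change, the electronic energy at B3LYP-D3(BJ)/def2-SVP in the gas phase is 4.6 kcal/mol above the complex of the two partners, with C2-C3 at 1.83 Å (bond order 0.79), O4-C9 at 1.89 Å (0.64). At 75% of that stretch the path is not yet at its end: the energy there lies 28.1 kcal/mol above the minimum at the product end of the path. For the step as a whole, the calculation gives a reaction energy of -23.5 kcal/mol at B3LYP-D3(BJ)/def2-SVP in the gas phase, in electronic energy, between the minima at the two ends of the path.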